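Which bonds have to be made and broken in `C[B:9](C)[CH2:3]/[CH:5]=[CH:1]\c1cccc(C#N)c1>>C[B:9](C)[C@@H:1](c1cccc(C#N)c1)[CH:5]=[CH2:3]`? B9-C1 forms and B9-C3 breaks.

The step drawn here, read from left to right, is a 1,3-borotropic shift of an allylboron compound.

What is the reactant? It is a neutral molecule with boron at one end of a three-carbon chain. B9 has three bonds: two to methyl groups and one to C3. C3 is a methylene carbon, joined by a single bond to C5, and C5 is joined by a double bond to C1. C5 and C1 each carry one hydrogen. As drawn, C3 and the aryl ring stand cis across the C5-C1 double bond.

What sits at the other end of the chain? C1 carries a benzene ring, and that ring has a cyano group meta to the point of attachment.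

Does anything enter or leave? Reactant and product contain the same atoms, and neither side carries a formal charge.

What happens within the carbon chain? C3-C5 rises to a double bond and C5-C1 drops to a single bond. The three carbons keep their sequence, with C5 in the middle, and each keeps its hydrogens. The two methyl groups remain on B9, and the benzene ring with its cyano group remains on C1. No bond within these groups changes.

What is new in the product? B9 again has three bonds, now to C1 and the two methyl groups. C3 is the methylene end of a terminal double bond. C1 is a stereocentre bearing boron, hydrogen, the benzene ring and C5, and the product is drawn as a single enantiomer. The reactant has no stereocentre.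

In this class one molecule passes through the saddle point; level, geometries and harmonic frequencies: B3LYP-D3(BJ)/def2-SVP; an ideal gas, 298.15 K, 1 atm; barriers count from the reactant at its lowest located minimum. From electronic to Gibbs free energy a barrier adds three changes: zero-point energy, thermal enthalpy, and entropy times minus the temperature. The barrier goes from 17.0 kcal/mol in electronic energy to 20.9 kcal/mol in free energy: by +3.9 kcal/mol. By itself the entropy term is +3.8 kcal/mol: on one molecule's way to the saddle point, translation and nearly all rotation stay as they were. In the 131 reactions counted for this class the median correction is +2.8 kcal/mol, four in five from +1.4 kcal/mol to +4.1 kcal/mol; here it lies inside that range. What to try on a further reaction of the class: add 2.8 kcal/mol, allow a margin of 1.4 kcal/mol; at least four cases in five stayed inside that. 17.0 kcal/mol plus 2.8 kcal/mol makes 19.8 kcal/mol; computed: 20.9 kcal/mol; the gap, 1.1 kcal/mol, lies inside the margin.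

How often such an estimate holds was counted on some computed cases of the class; for further cases it may hold less often.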